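In `COC(=O)[C:4]1=[C:7](c2ccccc2)[N:2](C)[C:1](=[O:10])[C:3]1=[O:6]>>COC(=O)[C:4](/[C:7](c1ccccc1)=[N:2]/C)=[C:3]=[O:6].[C-:1]#[O+:10]` the bonds to account for are N2-C1 and C1-C3: each stands on the left and is gone on the right, and no pair of atoms is joined on the right that is not joined on the left. As drawn, from left to right, this step is a loss of carbon monoxide from a pyrrole-2,3-dione to an imidoylketene.

The reactant `COC(=O)[C:4]1=[C:7](c2ccccc2)[N:2](C)[C:1](=[O:10])[C:3]1=[O:6]` is a five-membered ring that runs N2, C1, C3, C4, C7 and back to N2. C1 and C3 are adjacent carbonyl carbons, C1 carrying O10 and C3 carrying O6, and C4 and C7 share the double bond of the ring. C4 bears the methyl ester group, C7 the phenyl group and N2 a methyl group. Both broken bonds end at C1, whose three neighbours in the reactant are N2, C3 and O10.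

C1 departs with O10 as carbon monoxide, `[C-:1]#[O+:10]`, drawn with a triple bond between the two atoms, a formal negative charge on C1 and a formal positive charge on O10. The other product, `C/[N:2]=[C:7](/[C:4](=[C:3]=[O:6])C(=O)OC)c1ccccc1`, is an open chain of four atoms in the sequence C3, C4, C7, N2. N2-C7 rises to a double bond, giving an imine unit with N2 as its nitrogen. C3-C4 also rises to a double bond, while C4-C7 drops to a single bond. C3 is now the central carbon of a ketene, with C4 and O6 as its only two neighbours, and C4 is the ketene's substituted end, joined to the ester carbon and to C7.

By reaction energy is meant the difference between the separate, relaxed molecules of the two sides; only the level of the energy changes: the geometries are those of B3LYP-D3(BJ)/def2-SVP; the energies are electronic, in the gas phase. For this step the calculation gives a reaction energy of 36.3 kcal/mol at B3LYP/def2-SVP and of 40.4 kcal/mol at B3LYP-D3(BJ)/def2-SVP; the shift is +4.1 kcal/mol. In this class, with 226 steps counted, the median shift is +3.9 kcal/mol and eight of ten fall between +3.4 kcal/mol and +4.2 kcal/mol; among those counted, this step lies inside that span. For a further step in this class, the reaction energy at B3LYP-D3(BJ)/def2-SVP is estimated as the one at B3LYP/def2-SVP plus 3.9 kcal/mol, give or take 0.5 kcal/mol, as far as that span reaches from the median; what the margin covers is the shift's spread among the counted steps, not the error of either level. Applied to this step, the rule turns 36.3 kcal/mol into 40.2 kcal/mol (plus 3.9 kcal/mol), where B3LYP-D3(BJ)/def2-SVP gives 40.4 kcal/mol; the difference, 0.2 kcal/mol, is inside the margin. With the geometries unchanged, a better level, ωB97M-V/def2-TZVP, gives this step a reaction energy of +29.4 kcal/mol.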